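I start with what the drawing shows. The first reactant is `CC1OC(=O)[N+:5](C)=[C-:7]1`, a ring of five atoms. C7 carries the formal negative charge. Its neighbour N5 carries the formal positive charge, and the two are drawn with a double bond between them. N5 also bears a methyl group and is bonded to the carbonyl carbon of the ring. On its other side, C7 is bonded to a ring carbon that holds a methyl group and the ring oxygen. The second reactant is methane, `[CH4:8]`. It has nothing on C8 but hydrogens, and H8 is the one that reacts.

Now the product, `CC1OC(=O)[N:5](C)[CH:7]1[CH3:8]`. C7 has picked up both H8 and the methyl carbon C8. I list the changes. C7-H8 forms. C7-C8 forms. C8-H8 breaks. C7-N5 drops to a single bond. C7, H8 and C8 are the reacting atoms, so the transition state holds a ring of three atoms. C7 inserts into a bond of methane.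

What is open? Does the path run in one go or with a stop on the way? Where on it does the transition state lie? Which of the changing bonds has come how far there? How high is the climb?

I need conventions before I walk. For what follows, the level is B3LYP-D3(BJ)/def2-SVP in the gas phase and the energies are given in electronic energy, unless something else is named; a barrier is counted from the complex of the two partners. Also, the bond orders are of Wiberg's kind, in the IAO basis.

On the shape of the path, the path runs in one stage. I commit to that and walk from the reactant end.

I look at the triangle of C7, H8 and C8 at a point on the climb. The calculation gives that at 26% of the stretch of the path in which the bonds change the electronic energy at B3LYP-D3(BJ)/def2-SVP in the gas phase is 11.2 kcal/mol above the complex of the two partners, with C7-H8 at 1.71 Å (bond order 0.13), C7-C8 at 2.59 Å (0.11), C8-H8 at 1.10 Å (0.84).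

Next I want the top. According to the calculation, the transition state lies at 63% of the stretch of the path in which the bonds change. Further, judged by how far the bond changes have come, the transition state is late.

How do the three bonds stand against each other at that place? For the two new bonds, at the transition state, C7-C8 is less advanced than C7-H8. For the breaking bond against the new carbon-carbon bond, at the transition state, C8-H8 is further along than C7-C8.

Now the height. The calculation gives a barrier in electronic energy above the complex of the two partners at B3LYP-D3(BJ)/def2-SVP in the gas phase that comes to 29.4 kcal/mol. With the second functional on the same geometry it gives a barrier in electronic energy above the complex of the two partners at ωB97M-V/def2-TZVP//B3LYP-D3(BJ)/def2-SVP in the gas phase that comes to 37.3 kcal/mol.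

What remains is the product end. I look at the same triangle once more, and above all at the distance between the two carbons. The calculation gives that at 96% of the stretch of the path in which the bonds change the electronic energy at B3LYP-D3(BJ)/def2-SVP in the gas phase is -5.1 kcal/mol above the complex of the two partners, with C7-H8 at 1.09 Å (bond order 0.94), C7-C8 at 2.13 Å (0.83), C8-H8 at 2.32 Å (0.00).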